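Groups first. In `CCOc1cccc([C:6]#[N+:9][S-:3])c1.C[CH:4]=[CH2:7]>>CCOc1cccc([C:6]2=[N:9][S:3][C@H:4](C)[CH2:7]2)c1`, C6 carries an aromatic ring with an ethoxy group meta to it, C4 carries a methyl group and one hydrogen, and C7 is a methylene end with two hydrogens. N9 and S3 carry no substituent at all.

As drawn, from left to right, this step is a 1,3-dipolar cycloaddition of a nitrile sulfide to an alkene.

The first molecule is the aryl nitrile sulfide. Its reacting part is a chain of three atoms, C6, N9 and S3, with a triple bond drawn between C6 and N9, a formal positive charge on N9 and a formal negative charge on S3. S3 is terminal, bonded to N9 alone. The second molecule is propene, whose two alkene carbons are C4 and C7, and these two differ: one has the methyl group, the other has none.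

Two bonds form: C6-C7 and S3-C4. The drawing fixes that pairing, with the methylene end joined to the carbon of the chain and the methyl-bearing carbon joined to sulfur. C7-C4 drops to a single bond. C6-N9 is drawn as a double bond on the product side. N9, the middle atom of the chain, takes no new partner.

What is new in the product is a neutral five-membered ring with sulfur and nitrogen adjacent. The formal charges are gone. C6 still bears the aromatic ring, S3 now has two ring neighbours, and C4 is a stereocentre, drawn with one defined configuration and bearing the methyl group and its hydrogen.

Gas phase, electronic energies, barriers from the separated molecules; the geometries come from B3LYP-D3(BJ)/def2-SVP. From B3LYP-D3(BJ)/def2-SVP to B3LYP-D3(BJ)/def2-TZVP this step's barrier goes from 5.9 kcal/mol to 8.6 kcal/mol: by +2.7 kcal/mol. The class's own record, 453 steps computed alike: a median move of +3.0 kcal/mol, eight of ten from +2.2 kcal/mol to +4.1 kcal/mol: this step lies inside that span. Add the class's median to a barrier at B3LYP-D3(BJ)/def2-SVP: in eight of ten or more of these steps the sum lay within 1.1 kcal/mol of the barrier at B3LYP-D3(BJ)/def2-TZVP; on a next step of the class allow for as much. Tried on this step: 8.9 kcal/mol expected, 8.6 kcal/mol found at B3LYP-D3(BJ)/def2-TZVP: off by 0.3 kcal/mol, inside the allowance.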